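`CS[C:4](=[S:9])[O:8][C@:1]1(C(F)F)CCCC[CH2:7]1`

C1 is a ring carbon that bears a difluoromethyl group and the oxygen O8, and its ring neighbour C7 carries the hydrogen H7. O8 links C1 to C4, which also holds the doubly bonded sulfur S9 and a sulfur-bound methyl group. The step as drawn is `CS[C:4](=[S:9])[O:8][C@:1]1(C(F)F)CCCC[CH2:7]1>>CS[C:4]([SH:9])=[O:8].FC(F)[C:1]1=[CH:7]CCCC1`.

As drawn, from left to right, this step is a Chugaev elimination.

The drawing shows H7-S9 forming while H7-C7 and C1-O8 break. C7-C1 rises to a double bond, O8-C4 rises to a double bond and C4-S9 drops to a single bond. At the transition state, H7, S9, C4, O8, C1 and C7 make up a ring of six atoms.

From these structures the forecaster reasoned that all three drawn bond changes belong to one cyclic transition state, so a single stage with no intermediate should result. The forecaster reasoned that the tertiary carbon C1 would make the carbon-oxygen bond easier to stretch. The difluoromethyl group was expected to take back part of that ease by withdrawing electrons. The ring was expected to add no penalty for the transfer of H7. The barrier should then lie between that of a simple tertiary case and that of a secondary one. The tertiary carbon should also loosen C1-O8 ahead of the transfer of H7. The forecaster pictured all the bond changes as substantially underway at the saddle point with none complete, which should make the transition state central.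

For this path, the level is B3LYP-D3(BJ)/def2-SVP in the gas phase, the energies are given in electronic energy and a barrier is counted from the minimum at the reactant end of the path, unless something else is named. Throughout, the charges are IAO charges and the bond orders are of Wiberg's kind, in the IAO basis.

The blind forecast that the path would run in one stage holds: the path has a single stage.

Take the bonds H7-S9, H7-C7 and C1-O8: at 24% of the stretch of the path in which the bonds change, the electronic energy at B3LYP-D3(BJ)/def2-SVP in the gas phase is 21.6 kcal/mol above the minimum at the reactant end of the path, with H7-S9 at 2.15 Å (bond order 0.08), H7-C7 at 1.11 Å (0.84), C1-O8 at 1.84 Å (0.59).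

Where does the transition state lie? The transition state lies at 56% of the stretch of the path in which the bonds change.

The blind forecast that the transition state would be central holds: judged by how far the bond changes have come at the transition state, 47% on average (under 40% early, over 60% late), the transition state is central; the per cent of the stretch says where it lies on the way, which is another measure.

Do the bonds change together or one after the other? The blind forecast that C1-O8 would change before H7-C7 along the path holds: along the path C1-O8 changes before H7-C7.

In terms of the stretch, C1-O8 is half changed at 38% of the stretch of the path in which the bonds change, and H7-C7 is half changed at 62% of that stretch. H7-S9 is half changed at 63% of that stretch. For the forming bond H7-S9, along the path H7-S9 lags behind C1-O8.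

How high is the saddle point? The calculation gives a 34.0 kcal/mol barrier in electronic energy above the minimum at the reactant end of the path at ωB97M-V/def2-TZVP//B3LYP-D3(BJ)/def2-SVP in the gas phase. The path itself has a 27.9 kcal/mol barrier in electronic energy above the minimum at the reactant end of the path at B3LYP-D3(BJ)/def2-SVP in the gas phase. The blind forecast of 38.0 kcal/mol for the barrier in electronic energy above the minimum at the reactant end of the path at B3LYP-D3(BJ)/def2-SVP in the gas phase lies 10.1 kcal/mol over the calculated value.

Back on the path, the same three bonds H7-S9, H7-C7 and C1-O8 come up once more: at 99% of the stretch of the path in which the bonds change, the electronic energy at B3LYP-D3(BJ)/def2-SVP in the gas phase is 14.6 kcal/mol above the minimum at the reactant end of the path, with H7-S9 at 1.36 Å (bond order 0.90), H7-C7 at 1.97 Å (0.05), C1-O8 at 2.45 Å (0.03).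

From the point at 99% of that stretch the energy has 19.3 kcal/mol yet to fall to the minimum at the product end of the path. The step has a reaction energy of -4.7 kcal/mol in electronic energy between the minima at the two ends of the path at B3LYP-D3(BJ)/def2-SVP in the gas phase.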